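Let us put the methoxy member on the board: `CO[C:9]1=[C:6](C)[C@@H:5]2[O:10][C:2](=O)[C@@:1]1(F)[CH:4]=[CH:7]2>>O=[C:2]=[O:10].CO[c:9]1[c:1](F)[cH:4][cH:7][cH:5][c:6]1C`. Two bonds have to break, C1-C2 and C5-O10, and the drawing shows none that forms. C2 and O10 leave as `O=C=O`, and the carbons C1, C4, C7, C5, C6 and C9 remain as the ring of `COc1c(C)cccc1F`.

Look at the reactant with its labels, `CO[C:9]1=[C:6](C)[C@@H:5]2[O:10][C:2](=O)[C@@:1]1(F)[CH:4]=[CH:7]2`. C1 and C5 are the two bridgeheads, and three bridges of two atoms run between them: C2 and O10, C4 and C7, C9 and C6. C1 carries the fluorine, C5 a hydrogen, C6 the methyl group, and C2 the carbonyl oxygen. All of that is common to the series, and so is the pair of bonds that must break. Each of the two sits at a bridgehead: C1-C2 at C1, C5-O10 at C5.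

What changes is the group on C9. C9 is bonded directly to C1, the bridgehead that must give up C2, and it is double-bonded to C6. Beside the methoxy member we draw the methylthio member, `CS[C:9]1=[C:6](C)[C@H:5]2[CH:7]=[CH:4][C@:1]1(F)[C:2](=O)[O:10]2`: in both, C9 holds a heteroatom that carries a methyl group, oxygen in one and sulfur in the other. In the phenyl member, `C[C:6]1=[C:9](c2ccccc2)[C@:1]2(F)[CH:4]=[CH:7][C@H:5]1[O:10][C:2]2=O`, and the trifluoromethyl member, `C[C:6]1=[C:9](C(F)(F)F)[C@:1]2(F)[CH:4]=[CH:7][C@H:5]1[O:10][C:2]2=O`, C9 is bonded to carbon. The bromo member, `C[C:6]1=[C:9](Br)[C@:1]2(F)[CH:4]=[CH:7][C@H:5]1[O:10][C:2]2=O`, stands alone with a halogen atom on C9.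

The open questions are these. How high is the barrier in each member? And what changes from member to member along with it: the energy of the whole change, the progress of the two breaking bonds at the transition state, or the distance C1-C2 there?

Before any energy goes on the board, we fix our terms: unless something else is named, an energy here is an electronic energy at ωB97M-V/def2-TZVP on geometries from B3LYP-D3(BJ)/def2-SVP in the gas phase, and a barrier is counted from the minimum at the reactant end of the path. Across the five members, in rising order of the barrier in electronic energy above the minimum at the reactant end of the path at ωB97M-V/def2-TZVP//B3LYP-D3(BJ)/def2-SVP in the gas phase: the methoxy member, 17.1 kcal/mol; the methylthio member, 19.2 kcal/mol, and the bromo member, 19.5 kcal/mol, and the phenyl member, 19.5 kcal/mol, about the same; the trifluoromethyl member, 21.3 kcal/mol. We also note a range of 4.2 kcal/mol between the lowest and the highest value of the barrier in electronic energy above the minimum at the reactant end of the path at ωB97M-V/def2-TZVP//B3LYP-D3(BJ)/def2-SVP in the gas phase in the series.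

We take the energy of the whole change next, one member at a time. For the drawing we began with, the calculation has a reaction energy for the methoxy member of -49.5 kcal/mol in electronic energy between the minima at the two ends of the path at ωB97M-V/def2-TZVP//B3LYP-D3(BJ)/def2-SVP in the gas phase. Beside it we write a reaction energy for the phenyl member of -48.4 kcal/mol in electronic energy between the minima at the two ends of the path at ωB97M-V/def2-TZVP//B3LYP-D3(BJ)/def2-SVP in the gas phase. Then comes a reaction energy for the trifluoromethyl member of -49.0 kcal/mol in electronic energy between the minima at the two ends of the path at ωB97M-V/def2-TZVP//B3LYP-D3(BJ)/def2-SVP in the gas phase. The next line carries a reaction energy for the methylthio member of -47.6 kcal/mol in electronic energy between the minima at the two ends of the path at ωB97M-V/def2-TZVP//B3LYP-D3(BJ)/def2-SVP in the gas phase. Under it goes a reaction energy for the bromo member of -50.0 kcal/mol in electronic energy between the minima at the two ends of the path at ωB97M-V/def2-TZVP//B3LYP-D3(BJ)/def2-SVP in the gas phase.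

Now the bonds themselves, and here the bond orders are of Wiberg's kind, in the IAO basis, at B3LYP-D3(BJ)/def2-SVP. Which of the two breaking bonds has come further at the transition state of the methoxy member? C5-O10 is further along than C1-C2 at the transition state of the methoxy member. In numbers, C1-C2 has covered 21% of the way to its product bond order at the transition state of the methoxy member, and C5-O10 has covered 48% of the way to its product bond order. Where on the path does that saddle point stand? The transition state of the methoxy member is early.

We put the same questions to the trifluoromethyl member. At the transition state of the trifluoromethyl member, C5-O10 is further along than C1-C2. In numbers, C1-C2 has covered 33% of the way to its product bond order at the transition state of the trifluoromethyl member, and C5-O10 has covered 48% of the way to its product bond order. As for its place on the path, the transition state of the trifluoromethyl member is central. That leaves three saddle points to place: the transition state of the phenyl member is early, the transition state of the methylthio member is early, and the transition state of the bromo member is early.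

Last comes the distance itself. C1-C2 is the breaking bond at the bridgehead next to C9, and C5-O10 is the one at the other bridgehead. The optimised saddle points have lengths of 1.70 Å for C1-C2 and 1.92 Å for C5-O10 at the transition state of the methoxy member, lengths of 1.76 Å for C1-C2 and 1.92 Å for C5-O10 at the transition state of the phenyl member and lengths of 1.79 Å for C1-C2 and 1.90 Å for C5-O10 at the transition state of the trifluoromethyl member. The two still to write are lengths of 1.75 Å for C1-C2 and 1.92 Å for C5-O10 at the transition state of the methylthio member and lengths of 1.77 Å for C1-C2 and 1.91 Å for C5-O10 at the transition state of the bromo member.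

Does the barrier go along with the C1-C2 distance at the transition state?

Among the five members, in every pair that differs in both, the lower barrier in electronic energy above the minimum at the reactant end of the path at ωB97M-V/def2-TZVP//B3LYP-D3(BJ)/def2-SVP in the gas phase goes with the shorter C1-C2 distance at the transition state; in two further pairs the barrier differs though that distance does not.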